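Take a look at the reactant, `C[C@H:6]1[CH2:5][C:8](Oc2ccccc2)=[N:4]1`. Its ring has four atoms, three carbons and one nitrogen. What sits where? C6 carries a methyl group and a hydrogen, C5 is a methylene, and C8 carries a phenoxy group and a double bond to N4. Now you need the whole step as drawn: `C[C@H:6]1[CH2:5][C:8](Oc2ccccc2)=[N:4]1>>C/[CH:6]=[N:4]/[C:8](Oc1ccccc1)=[CH2:5]`. As drawn, from left to right, this step is a four-electron ring opening of a 1-azetine.

Which bonds change? Compare the two sides and you can say it yourself. C5-C6 breaks. C5-C8 rises to a double bond. N4-C6 rises to a double bond. C8-N4 drops to a single bond. The phenoxy group stays on C8, and the methyl group stays on C6.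

So what is open? How high is the barrier to all of this? From where do you count it? And how far does the number move when you change the level of theory or the medium?

Before any number, one convention: unless something else is named, an energy here is an electronic energy at ωB97M-V/def2-TZVP on geometries from B3LYP-D3(BJ)/def2-SVP in the gas phase, and a barrier is counted from the reactant at its lowest located minimum. For this saddle point, the calculation finds a 37.1 kcal/mol barrier in electronic energy above the reactant at its lowest located minimum at ωB97M-V/def2-TZVP//B3LYP-D3(BJ)/def2-SVP in the gas phase.

What about the starting point? The step begins from one molecule. Take the minimum at the reactant end of the path as your zero, and you arrive at a 37.1 kcal/mol barrier in electronic energy above the minimum at the reactant end of the path at ωB97M-V/def2-TZVP//B3LYP-D3(BJ)/def2-SVP in the gas phase.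

Now keep the geometries and change the level. What does each one give? With the saddle point and the minima on both sides kept as optimised at B3LYP-D3(BJ)/def2-SVP, the barrier in electronic energy above the reactant at its lowest located minimum in the gas phase comes to 33.8 kcal/mol at B3LYP-D3(BJ)/def2-SVP, 32.3 kcal/mol at B3LYP-D3(BJ)/def2-TZVP, 38.9 kcal/mol at M06-2X/6-31G(d), 39.5 kcal/mol at ωB97X-D/def2-SVP and 37.1 kcal/mol at ωB97M-V/def2-TZVP. And how far does each of the others sit from the geometry's own level? First, in electronic energy in the gas phase, the change from B3LYP-D3(BJ)/def2-SVP to B3LYP-D3(BJ)/def2-TZVP//B3LYP-D3(BJ)/def2-SVP lowers the barrier, counted from the reactant at its lowest located minimum, by 1.6 kcal/mol. Next, in electronic energy in the gas phase, the change from B3LYP-D3(BJ)/def2-SVP to M06-2X/6-31G(d)//B3LYP-D3(BJ)/def2-SVP raises the barrier, counted from the reactant at its lowest located minimum, by 5.1 kcal/mol. Then, in electronic energy in the gas phase, the change from B3LYP-D3(BJ)/def2-SVP to ωB97X-D/def2-SVP//B3LYP-D3(BJ)/def2-SVP raises the barrier, counted from the reactant at its lowest located minimum, by 5.7 kcal/mol.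

The medium comes last, and here you have two solvents with two continuum models each. What happens to the count? Going from the gas phase to a conductor-like polarizable continuum model of acetonitrile at B3LYP-D3(BJ)/def2-SVP, in electronic energy, moves the barrier, counted from the reactant at its lowest located minimum, by 0.0 kcal/mol, which counts as about the same. With the other model of that solvent, going from the gas phase to the SMD (solvation model based on density) continuum model of acetonitrile at B3LYP-D3(BJ)/def2-SVP, in electronic energy, moves the barrier, counted from the reactant at its lowest located minimum, by 0.8 kcal/mol, which counts as about the same. For the second solvent, going from the gas phase to a conductor-like polarizable continuum model of toluene at B3LYP-D3(BJ)/def2-SVP, in electronic energy, moves the barrier, counted from the reactant at its lowest located minimum, by 0.0 kcal/mol, which counts as about the same. With its other model, going from the gas phase to the SMD (solvation model based on density) continuum model of toluene at B3LYP-D3(BJ)/def2-SVP, in electronic energy, moves the barrier, counted from the reactant at its lowest located minimum, by 0.7 kcal/mol, which counts as about the same.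

Where does the step lead? The step carries a 0.2 kcal/mol reaction energy in electronic energy between the minima at the two ends of the path at B3LYP-D3(BJ)/def2-SVP in the gas phase. The same step shows a 3.3 kcal/mol reaction energy in electronic energy between the minima at the two ends of the path at ωB97M-V/def2-TZVP//B3LYP-D3(BJ)/def2-SVP in the gas phase.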